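The forecaster reasoned from this drawing that the two ends of each molecule should differ strongly in polarity: `CC(=O)/[CH:6]=[CH:1]/[CH:5]=[CH:3]/C.C[N:7]=[O:4]>>CC(=O)[C@H:6]1[CH:1]=[CH:5][C@@H:3](C)[O:4][N:7]1C`.

The step drawn here, read from left to right, is a hetero-Diels-Alder reaction of a diene with a heterodienophile.

Partner A is `C/[CH:3]=[CH:5]/[CH:1]=[CH:6]/C(C)=O`, which bears C1, C3, C5 and C6, and partner B is `C[N:7]=[O:4]`, which bears O4 and N7.

Let us read the drawing slowly. C6 carries the acetyl group, C3 carries a methyl group, and the carbon chain between them runs C6, C1, C5, C3. N7 carries a methyl group and is double-bonded to O4. Two bonds form, C6-N7 and C3-O4, and they close a six-membered ring of C6, C1, C5, C3, O4 and N7. In that ring C1-C5 rises to a double bond, while C6-C1 and C5-C3 drop to single bonds. N7-O4 drops to a single bond as well.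

Now we follow the forecaster along the chain. The forecaster reasoned that the acetyl group would withdraw electron density from C6. The forecaster mistakenly reasoned that the methyl group would make C3 the nucleophilic end, when conjugation with the acetyl group in fact makes it the electrophilic end. O4 was wrongly thought to be the atom that an electron-rich carbon would approach most readily, which in a nitroso group is the nitrogen. The forecaster expected C3-O4 to be the shorter of the two forming bonds at the transition state, and it expected C6-N7 to trail behind.

The height of the barrier came next. The forecaster judged that an electron-poor diene meeting an unactivated partner would make a moderately demanding addition. The forecaster reasoned that two molecules combining into one would pay an entropic cost on top of the electronic barrier.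

Last came the position of the transition state on the path. The forecaster pictured one forming bond partly made and the other only beginning, and it concluded that the transition state would be central.

We leave the forecast there and turn to the calculation. We begin at the top of the path, where the optimised structure is a saddle point with a single imaginary frequency of 382i cm-1. How far apart are the reacting atoms there? Let us take each forming bond in turn. For the new bond at nitrogen, we have a C6-N7 distance of 1.46 Å at the product end of the path and a C6-N7 distance of 1.86 Å at the transition state. The forecast of 2.35 Å for C6-N7 is 0.49 Å longer than the calculated value. For the new bond at oxygen, we have a C3-O4 distance of 1.45 Å at the product end of the path and a C3-O4 distance of 2.43 Å at the transition state. The forecast of 2.10 Å for C3-O4 is 0.33 Å shorter than the calculated value.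

Distances alone leave us short of a measure of progress, so we bring in bond orders. The charges are IAO charges and the bond orders are of Wiberg's kind, in the IAO basis, at B3LYP-D3(BJ)/def2-SVP. The forming bonds show a C6-N7 bond order of 0.51 at the transition state and a C3-O4 bond order of 0.20. Along the carbon chain we read a C1-C5 bond order of 1.35, a C6-C1 bond order of 1.30 and a C5-C3 bond order of 1.57. Across the old double bond of partner B we read an N7-O4 bond order of 1.51. On average the two forming bonds stand at 36% of their change in bond order. The blind forecast that the transition state would be central does not hold: this is an early transition state.

What about the sequence of events along the path? Along the path C6-N7 changes before C3-O4. The path runs in two stages through a single transition state, with no minimum between them. How does the motion across the saddle point divide between the two forming bonds? Of the stretching of the two forming bonds in the imaginary mode, C6-N7 makes up 96%.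

How much charge has moved between the molecules at the saddle point? Partner A has given up 0.13 e of charge at the transition state. On O4 we can compare both ends of this stretch of the path, with -0.25 e on O4 at the reactant end of the path and -0.34 e on O4 at the transition state.

Now we come to energies: what follows is free energy (harmonic, 1 atm) at ωB97M-V/def2-TZVP on geometries from B3LYP-D3(BJ)/def2-SVP in the gas phase wherever nothing else is named, with each barrier counted from the separated molecules. Let us write the frontier orbitals on the board. Partner A has the HOMO of partner A at -6.5 eV at B3LYP-D3(BJ)/def2-SVP and the LUMO of partner A at -2.0 eV at B3LYP-D3(BJ)/def2-SVP. Partner B has the HOMO of partner B at -6.2 eV at B3LYP-D3(BJ)/def2-SVP and the LUMO of partner B at -2.3 eV at B3LYP-D3(BJ)/def2-SVP. The gap from the HOMO of partner A to the LUMO of partner B at B3LYP-D3(BJ)/def2-SVP, 4.2 eV, and the gap from the HOMO of partner B to the LUMO of partner A at B3LYP-D3(BJ)/def2-SVP, 4.2 eV, are about the same.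

What does it cost to bend the two molecules into the shape they take at the saddle point? The electronic distortion energy of partner B at B3LYP-D3(BJ)/def2-SVP in the gas phase, 2.7 kcal/mol, is smaller than that of partner A, 16.0 kcal/mol. Once bent, the two meet with an electronic interaction energy of -14.9 kcal/mol between the two distorted partners at the transition state at B3LYP-D3(BJ)/def2-SVP in the gas phase. The 16.0 kcal/mol of electronic energy to distort partner A, the 2.7 kcal/mol of electronic energy to distort partner B and the electronic interaction energy of -14.9 kcal/mol between them add up to the barrier of 3.8 kcal/mol in electronic energy above the separated molecules at B3LYP-D3(BJ)/def2-SVP in the gas phase.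

For the overall balance of the step we have a -12.0 kcal/mol reaction energy in free energy (harmonic, 1 atm) between the separate, relaxed molecules of the two sides at ωB97M-V/def2-TZVP//B3LYP-D3(BJ)/def2-SVP in the gas phase. That leaves the climb to the saddle point, where we arrive at a barrier of 29.0 kcal/mol in free energy (harmonic, 1 atm) above the separated molecules at ωB97M-V/def2-TZVP//B3LYP-D3(BJ)/def2-SVP in the gas phase. The blind forecast of 27.0 kcal/mol for the barrier in free energy (harmonic, 1 atm) above the separated molecules at ωB97M-V/def2-TZVP//B3LYP-D3(BJ)/def2-SVP in the gas phase lies 2.0 kcal/mol under the calculated value and counts as a hit.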